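Student: When people quote "the barrier" of a step like this one, which number do they actually mean?

Tutor: Let us begin with the drawing, because every number belongs to these structures: `O=[C:9]=[C:7](F)F.Fc1cccc(C[C:8]#[CH:2])c1>>O=[C:9]1[C:7](F)(F)[CH:2]=[C:8]1Cc1cccc(F)c1`. On the left, C9 carries the oxygen and is doubly bonded to C7, and C7 carries two fluorines. In the other reactant, C2 is the terminal alkyne carbon with its hydrogen. Its neighbour C8 carries a methylene group, and that group leads to a benzene ring with one fluorine in the meta position. Now read across the arrow. C7-C2 forms, and C9-C8 forms. C7-C9 drops to a single bond, and C8-C2 drops to a double bond. The product holds a four-membered ring, and the benzene ring and its methylene link come through unchanged.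

The step drawn here, read from left to right, is a [2+2] cycloaddition of a ketene with an alkyne to a cyclobutenone.

So what is open? How high does the saddle point stand above its starting point? Does that height stay the same when the kind of energy changes? And what do the handling of low modes and the choice of standard state do to it?

We need a convention before any number can mean anything. What follows is electronic energy at ωB97M-V/def2-TZVP on geometries from B3LYP-D3(BJ)/def2-SVP in the gas phase, with each barrier counted from the complex of the two partners, wherever nothing else is named. On that footing, the step has an 11.9 kcal/mol barrier at ωB97M-V/def2-TZVP//B3LYP-D3(BJ)/def2-SVP in the gas phase, in electronic energy, above the complex of the two partners.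

Now we go from one kind of energy to the next, always for the same saddle point. Zero-point energy comes in at this stage, and the step then shows an 11.9 kcal/mol barrier at ωB97M-V/def2-TZVP//B3LYP-D3(BJ)/def2-SVP in the gas phase, in electronic energy with zero-point energy, above the complex of the two partners. The next kind along is enthalpy, where the step has a 10.9 kcal/mol barrier at ωB97M-V/def2-TZVP//B3LYP-D3(BJ)/def2-SVP in the gas phase, in enthalpy, above the complex of the two partners.

The next quantity is the one that enters the rate of a step: the difference between the transition state and its starting point with heat and entropy both counted.

With every mode harmonic, the step has a 14.9 kcal/mol barrier at ωB97M-V/def2-TZVP//B3LYP-D3(BJ)/def2-SVP in the gas phase, in free energy (harmonic, 1 atm), above the complex of the two partners. The low modes come next, and with their separate treatment the step shows a 13.6 kcal/mol barrier at ωB97M-V/def2-TZVP//B3LYP-D3(BJ)/def2-SVP in the gas phase, in free energy (low modes after Grimme, 1 atm), above the complex of the two partners.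

The standard state is the last choice to look at. Taking the harmonic route again, the step has a 14.9 kcal/mol barrier at ωB97M-V/def2-TZVP//B3LYP-D3(BJ)/def2-SVP in the gas phase, in free energy (harmonic, 1 M), above the complex of the two partners. With the low-mode treatment, the same choice gives a 13.6 kcal/mol barrier at ωB97M-V/def2-TZVP//B3LYP-D3(BJ)/def2-SVP in the gas phase, in free energy (low modes after Grimme, 1 M), above the complex of the two partners.

Each of these is a correct answer to your question, provided its label travels with it. Where does the step lead?

The step has a reaction energy of -68.3 kcal/mol at ωB97M-V/def2-TZVP//B3LYP-D3(BJ)/def2-SVP in the gas phase, in electronic energy, between the minima at the two ends of the path.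

The step also shows a reaction energy of -66.7 kcal/mol at B3LYP-D3(BJ)/def2-SVP in the gas phase, in electronic energy, between the minima at the two ends of the path.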